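Which groups sit on or next to the reacting atoms? You can read them straight off the drawing of the step: `N#C[C:2]1=[C:5](C#N)[C@H:3]2[CH2:4][CH2:1][C@@H:9]1[CH:10]=[C:8]2c1ccccc1F>>N#C[c:2]1[c:5](C#N)[cH:3][c:8](-c2ccccc2F)[cH:10][cH:9]1.[CH2:4]=[CH2:1]`. As drawn, from left to right, this step is a retro-Diels-Alder loss of an alkene from a bicyclooctadiene to an arene. Let us walk through the reactant atom by atom. C3 and C9 are its bridgehead carbons, and each carries one hydrogen. Three bridges link them. C4 and C1 are methylene carbons bonded to each other, and they are the saturated bridge. What stands next to C3 in the other two bridges? You find C5, which bears a cyano group, and C8, which bears the fluorophenyl group, with its fluorine on the ring carbon beside the point of attachment. And what stands next to C9? You find C2, which bears the second cyano group, and C10, which carries one hydrogen. The double bonds of the reactant are C5-C2 and C10-C8.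

What do you find on the product side? There are two molecules. One is ethene, made of C4 and C1, and in it C1-C4 rises to a double bond. The other is a benzene ring built from C2, C5, C3, C8, C10 and C9. In that ring, C3-C5, C3-C8, C2-C9 and C9-C10, each drawn single in the reactant, gain double-bond character, while C5-C2 and C10-C8 become ring bonds of the benzene. Which bonds are gone? C3-C4 breaks, and C9-C1 breaks in the same step.

One set of geometries, optimised at B3LYP-D3(BJ)/def2-SVP, serves both levels; the energies are electronic, in the gas phase; a reaction energy is the difference between the separate, relaxed molecules of the two sides. At B3LYP/def2-SVP this step's reaction energy is -2.3 kcal/mol; at B3LYP-D3(BJ)/def2-SVP it is 5.5 kcal/mol: the reaction energy shifts by +7.8 kcal/mol; so the reaction energy changes sign with the level. Over 149 counted steps of this class, the median shift is +8.0 kcal/mol and eight of ten fall between +7.2 kcal/mol and +9.4 kcal/mol; among those counted, this step lies inside that span. As to a further step of the class, its reaction energy at B3LYP/def2-SVP plus 8.0 kcal/mol stands for the one at B3LYP-D3(BJ)/def2-SVP; 1.4 kcal/mol is the margin (how far that span reaches from its median); the margin tells how well the one level can stand in for the other in this class, not how accurate either is. For this step the rule yields -2.3 kcal/mol plus 8.0 kcal/mol, that is 5.7 kcal/mol; at B3LYP-D3(BJ)/def2-SVP the calculation gives 5.5 kcal/mol; the difference, 0.2 kcal/mol, is inside the margin.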